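Three bonds have to be made or broken in `CS[C:3](=[S:1])[O:7][CH2:4][C@@H:9](C)C=O>>CS[C:3]([SH:1])=[O:7].C[C:9](C=O)=[CH2:4]`: H9-S1 forms, and H9-C9 and C4-O7 break. As drawn, from left to right, this step is a Chugaev elimination. The reactant, `CS[C:3](=[S:1])[O:7][CH2:4][C@@H:9](C)C=O`, is a xanthate ester. Its carbon C3 carries three groups: a methylthio group, the thiocarbonyl sulfur S1 and the oxygen O7. O7 links C3 to the methylene carbon C4, and C4 is bonded to C9. As drawn, C9 is a stereocentre with four different substituents: C4, a methyl group, a formyl group and the hydrogen H9. The methylthio group stays on C3 in the product, and the methyl and formyl groups both stay on C9. The hydrogen H9 passes from C9 to S1, while O7 parts from C4 and remains on C3. Among the atoms that stay bonded, three bonds change order: O7-C3 rises to a double bond, C3-S1 drops to a single bond, and C9-C4 rises to a double bond. At the saddle point the reacting atoms H9, S1, C3, O7, C4 and C9 form a ring of six atoms. One molecule gives two. In `CS[C:3](=[O:7])[SH:1]`, C3 is now a carbonyl carbon and S1 is a thiol sulfur bearing the former H9. The other product, `[CH2:4]=[C:9](C)C=O`, is methacrolein. Its new carbon-carbon double bond joins C4, which keeps its two hydrogens, to C9, which is now an alkene carbon with three substituents and no stereochemistry. Both barriers are electronic energies in the gas phase, counted from the reactant at its lowest located minimum, on geometries from B3LYP-D3(BJ)/def2-SVP. This step's barrier is 34.9 kcal/mol at B3LYP-D3(BJ)/def2-SVP and 41.0 kcal/mol at ωB97M-V/def2-TZVP: it moves by +6.1 kcal/mol. In its class, 105 steps computed alike, the same change comes to +6.2 kcal/mol in the median and to between +5.3 kcal/mol and +7.5 kcal/mol in eight of ten: this step lies inside that span. Add the class's median to a barrier at B3LYP-D3(BJ)/def2-SVP: in eight of ten or more of these steps the sum lay within 1.3 kcal/mol of the barrier at ωB97M-V/def2-TZVP; on a next step of the class allow for as much. For this step the sum is 41.1 kcal/mol and the barrier at ωB97M-V/def2-TZVP 41.0 kcal/mol: 0.1 kcal/mol apart, within the allowance; taken as it is, the barrier at B3LYP-D3(BJ)/def2-SVP misses that at ωB97M-V/def2-TZVP by 6.1 kcal/mol; this step is one of the 105 steps counted.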